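Which atoms of these two molecules end up joined to which, and what does each of them carry?

On the drawing, `[CH2:8]=[S+:4][O-:6].CCC(=O)/[CH:7]=[CH:3]\C>>CCC(=O)[C@@H:7]1[CH2:8][S:4][O:6][C@@H:3]1C`, a propanoyl group sits on C7 and a methyl group on C3, each of these two carbons also bearing one hydrogen, while C8 bears two hydrogens. As drawn, from left to right, this step is a 1,3-dipolar cycloaddition of a sulfine (a thiocarbonyl oxide) to an alkene.

The left-hand molecule, the sulfine `[CH2:8]=[S+:4][O-:6]`, is a chain of three atoms: the methylene carbon C8 is double-bonded to S4, which has a formal positive charge, and S4 is joined to O6, which has a formal negative charge. Its partner, the alkene `C/[CH:3]=[CH:7]\C(=O)CC`, has its double bond between C7 and C3, and the carbonyl carbon of the propanoyl group stands directly on C7. On the right stands a single neutral molecule, `CCC(=O)[C@@H:7]1[CH2:8][S:4][O:6][C@@H:3]1C`, with a five-membered ring of C7, C8, S4, O6 and C3. Two bonds form: C8-C7 joins the two carbon ends, and O6-C3 joins the oxygen to the carbon bearing the methyl group. C8-S4 drops to a single bond, and C7-C3 drops to a single bond. The formal charges on S4 and O6 are gone. C7 and C3 are stereocentres of the product.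

Both levels are run on one set of geometries, from B3LYP-D3(BJ)/def2-SVP; a reaction energy is the difference between the separate, relaxed molecules of the two sides; all energies are electronic energies in the gas phase. For this step the calculation gives a reaction energy of -36.2 kcal/mol at B3LYP/def2-SVP and of -44.8 kcal/mol at B3LYP-D3(BJ)/def2-SVP, a shift of -8.6 kcal/mol. Among the 512 steps counted for this class, the same change of level shifts the reaction energy by -9.6 kcal/mol in the median, by -11.6 kcal/mol to -7.4 kcal/mol in eight of ten; among those counted, this step lies inside that span. For a further step of this class, the class's rule gives its reaction energy at B3LYP-D3(BJ)/def2-SVP as the one at B3LYP/def2-SVP less 9.6 kcal/mol, allowing 2.2 kcal/mol, that span's farthest reach from its median; such a margin covers the move from one level to the other and says nothing of the error left at the second. This step by the rule: -36.2 kcal/mol less 9.6 kcal/mol comes to -45.8 kcal/mol; the calculation at B3LYP-D3(BJ)/def2-SVP has -44.8 kcal/mol; 1.0 kcal/mol apart, inside the margin. Oxidised sulfur needs a larger basis than def2-SVP. For steps of this kind the more reliable ωB97M-V/def2-TZVP puts the reaction energy about 8 kcal/mol higher than B3LYP-D3(BJ)/def2-SVP does, which would make it about -37 kcal/mol for this step.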